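`CC1(C)C[C@H:1]2[N:9]=[N:3][C@:6]1(C)[N:2]=[N:8]2>>CC1(C)C[CH:1]=[N:9][N:3]=[C:6]1C.[N:8]#[N:2]`

`C[C@@]1(S(C)(=O)=O)C[C@@H:1]2[N:9]=[N:3][C@@:6]1(C)[N:2]=[N:8]2>>C[C@@]1(S(C)(=O)=O)C[CH:1]=[N:9][N:3]=[C:6]1C.[N:8]#[N:2]`

The pair shown is made of two reactions of a single class: each time, from left to right as drawn, a retro-Diels-Alder loss of dinitrogen from the bridged adduct of an azine and an alkene or allene.

One group separates the two structures: where the methyl member carries a second methyl group on its quaternary ring carbon, the methylsulfonyl member carries a methylsulfonyl group. The left-hand side of each reaction is a single bridged bicyclic molecule. Its bridgeheads are C1, which bears hydrogen, and C6, which bears a methyl group. Three bridges link them: N9-N3, N8-N2, and a two-carbon bridge made of a methylene group and the quaternary carbon. The right-hand side of each reaction holds two molecules, dinitrogen and a six-membered ring. Dinitrogen consists of N2 and N8, and the ring contains C1, N9, N3 and C6. In both reactions, two bonds break: C6-N2 and N8-C1. C6-N3 and C1-N9 each rise to a double bond, N9-N3 drops to a single bond, and N2-N8 rises to a triple bond. On both sides, the sulfur of the methylsulfonyl group is bonded to the quaternary carbon, and that carbon is bonded to C6. The group therefore stands next to C6, one carbon away, and the methylene group lies between its carbon and C1.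

The four numbers rest on the structures optimised at B3LYP-D3(BJ)/def2-SVP; one definition serves both members: right-hand side less left-hand side, taken between the separate, relaxed molecules of the two sides; lower means more negative or less positive, and a lower member is named only where the two differ by more than 1.0 kcal/mol; what is compared throughout is the electronic reaction energy in the gas phase.

Taken at B3LYP-D3(BJ)/def2-SVP, the reaction energy is -32.6 kcal/mol in the methyl member's case and -35.4 kcal/mol in the methylsulfonyl member's; the difference comes to 2.8 kcal/mol, and the lower value belongs to the methylsulfonyl member.

The reaction energies at ωB97M-V/def2-TZVP are -35.9 kcal/mol (the methyl member) and -38.6 kcal/mol (the methylsulfonyl member): a difference of 2.7 kcal/mol, and the methylsulfonyl member lies lower.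

The methylsulfonyl member's reaction energy less the methyl member's equals the energy of an exchange on paper, in which the methylsulfonyl member's reaction runs forwards and the methyl member's backwards.

Putting ωB97M-V/def2-TZVP in place of B3LYP-D3(BJ)/def2-SVP shifts the methyl member's reaction energy by -3.3 kcal/mol and the methylsulfonyl member's by -3.2 kcal/mol: the difference goes from -2.8 kcal/mol to -2.7 kcal/mol, a change of 0.1 kcal/mol.

For 416 counted pairs from 385 reactions of the class, by size, reaction energies shift by 3.1 kcal/mol in the median and differences change by 0.2 kcal/mol; eight in ten differences change by no more than 0.5 kcal/mol; 191 pairs can be ranked at B3LYP-D3(BJ)/def2-SVP, and at ωB97M-V/def2-TZVP the ranking is unchanged in 168, reversed in none and lost, as too close, in 23; this pair is one of the pairs counted for the class.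

On a further pair from this class, the difference at B3LYP-D3(BJ)/def2-SVP serves as the estimate at ωB97M-V/def2-TZVP, to within 0.5 kcal/mol eight times out of ten; of the 191 ranked pairs the ranking survives in 168; for a single reaction energy the median shift is 3.1 kcal/mol: at least twice a difference's 0.2 kcal/mol; the accuracy of either level is not what these counts test.

Held against that rule, this pair's difference changes by 0.1 kcal/mol, within the rule's 0.5 kcal/mol; the ranking is the same both times: the methylsulfonyl member lies lower at B3LYP-D3(BJ)/def2-SVP and at ωB97M-V/def2-TZVP.

How often such an estimate holds was counted on some computed cases of the class; for further cases it may hold less often.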